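The methyl member: `C[CH:6]=[C:4]=O.CC(C)OC[CH:1]=[O:7]>>CC(C)OC[C@H:1]1[C@H:6](C)[C:4](=O)[O:7]1`. The fluoro member: `O=[C:4]=[CH:6]F.CC(C)OC[CH:1]=[O:7]>>CC(C)OC[C@@H:1]1[C@@H:6](F)[C:4](=O)[O:7]1`.

Taken from left to right as drawn, the one reaction is a [2+2] cycloaddition of a ketene with a carbonyl compound to a beta-lactone and so is the other.

Same in both: the left-hand side holds the same aldehyde, with C1 as its carbonyl carbon, O7 as its carbonyl oxygen, and an isopropoxymethyl chain on C1. Its partner is a ketene, with C4 as the central carbon and C6 as the end carbon. The right-hand side is a single molecule in each reaction, a beta-lactone. Its ring has four atoms. Reading around it: C1, C6, C4, O7, and back to C1. New on the right, for both members, are two bonds: C6-C1 forms and C4-O7 forms. Nothing is cut outright: C6-C4 drops to a single bond, and C1-O7 drops to a single bond, each drawn double on the left.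

The one change: the methyl member has a methyl group on C6, the fluoro member a fluorine atom. On the left, this group sits on the end carbon of the ketene. On the right, it sits on the ring carbon C6, between C1 and C4. On both sides, then, it stands directly on an atom whose bonds change.

Right-hand side less left-hand side, taken between the separate, relaxed molecules of the two sides: that is either member's reaction energy; neither the kind of energy nor the medium changes: each number is an electronic reaction energy in the gas phase; a difference of 1.0 kcal/mol or less is too close to call; above that, the lower reaction energy is the more negative or less positive one; structures are not part of the comparison: reactants and products are those optimised at B3LYP-D3(BJ)/def2-SVP for both levels.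

At B3LYP-D3(BJ)/def2-SVP the reaction energy of the methyl member is -38.0 kcal/mol and that of the fluoro member -47.5 kcal/mol: a difference of 9.5 kcal/mol, and the fluoro member lies lower.

The methyl member has a reaction energy of -37.6 kcal/mol at ωB97M-V/def2-TZVP, the fluoro member one of -47.5 kcal/mol: a difference of 9.9 kcal/mol, and the fluoro member lies lower.

On paper, the fluoro member's reaction forwards and the methyl member's backwards add up to an exchange, whose energy is the fluoro member's reaction energy less the methyl member's.

The shifts from B3LYP-D3(BJ)/def2-SVP to ωB97M-V/def2-TZVP are +0.4 kcal/mol (the methyl member) and 0.0 kcal/mol (the fluoro member); with its sign, the difference is -9.5 kcal/mol before and -9.9 kcal/mol after the change, 0.4 kcal/mol apart.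

Within the class (461 counted pairs from 357 reactions), a reaction energy shifts by 0.8 kcal/mol in the median, a difference by 0.4 kcal/mol (sizes only); eight in ten differences change by 0.9 kcal/mol at most; 393 pairs can be ranked at B3LYP-D3(BJ)/def2-SVP, and at ωB97M-V/def2-TZVP the ranking is unchanged in 382, reversed in none and lost, as too close, in 11; this pair is part of that count.

If the pair is a new one of this class, carry the difference at B3LYP-D3(BJ)/def2-SVP over unchanged; eight times out of ten the difference at ωB97M-V/def2-TZVP lies within 0.9 kcal/mol of that; the ranking is kept in 382 of 393 ranked pairs; for a single reaction energy the median shift is 0.8 kcal/mol, two times the difference's 0.4 kcal/mol or more; agreement between the two settings is counted; the accuracy of either level is a separate matter.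

The rule, applied to this pair, misses by 0.4 kcal/mol, within the 0.9 kcal/mol allowed; the fluoro member stays the lower member, at B3LYP-D3(BJ)/def2-SVP and at ωB97M-V/def2-TZVP.

How often such an estimate holds was counted on some computed cases of the class; for further cases it may hold less often.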